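Start with the drawing: `[CH2:5]=[CH:4][CH:9]=[CH2:3].Brc1ccc(C[CH:2]=[O:1])cc1>>Brc1ccc(C[C@@H:2]2[CH2:5][CH:4]=[CH:9][CH2:3][O:1]2)cc1`. That is the hydrogen member. One partner is butadiene, with C5 and C3 as its two end carbons and C4 and C9 between them. The other is `[O:1]=[CH:2]Cc1ccc(Br)cc1`, an aldehyde whose carbonyl carbon C2 carries a methylene group leading to a para-bromophenyl ring, with O1 as the carbonyl oxygen. Two bonds form, C5-C2 and C3-O1, and they close a six-membered ring with one oxygen in it. The bromo member keeps the aldehyde and changes the other partner to `[CH2:3]=[CH:9]/[CH:4]=[CH:5]/Br`. One hydrogen on C5 is replaced by a bromine, and C3 keeps its two hydrogens. The changed group therefore stands directly on an atom that gains a bond. In the bromo product, C5 carries the bromine and is bonded to C2, which carries the arylmethyl group.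

The forecaster expected the diene to supply the electrons and the carbonyl carbon to accept them. It reasoned that the push from C5 would govern the barrier. It reasoned that a bromine there would pull electron density away and weaken that push. The forecaster concluded that the unsubstituted diene would have the lower barrier. It guessed a figure for the gap as well.

Energies are given in electronic energy at ωB97M-V/def2-TZVP//B3LYP-D3(BJ)/def2-SVP in the gas phase and a barrier is counted from the separated molecules, unless something else is named. On the order of the two barriers, the blind forecast that the hydrogen member would have the lower barrier does not hold: the barrier in electronic energy above the separated molecules at ωB97M-V/def2-TZVP//B3LYP-D3(BJ)/def2-SVP in the gas phase for the hydrogen member, 23.8 kcal/mol, is higher than that for the bromo member, 22.6 kcal/mol. The blind forecast of 2.0 kcal/mol for the gap by which the hydrogen member would lie below the other, both barriers taken in electronic energy above the separated molecules at ωB97M-V/def2-TZVP//B3LYP-D3(BJ)/def2-SVP in the gas phase, came out 3.2 kcal/mol too large. In the calculation, the barrier in electronic energy above the separated molecules at ωB97M-V/def2-TZVP//B3LYP-D3(BJ)/def2-SVP in the gas phase of the bromo member lies 1.2 kcal/mol below that of the hydrogen member.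

Each transition state now deserves a look, bond by bond. The bromine stands on C5. The bond to look at now is C5-C2, the one that carries the change. In the optimised structures, C5-C2 at the transition state of the bromo member, 2.08 Å, is longer than that bond at the transition state of the hydrogen member, 2.02 Å. At the other end of the diene, C3-O1 at the transition state of the hydrogen member, 2.07 Å, is longer than that bond at the transition state of the bromo member, 1.99 Å.

The bond orders are of Wiberg's kind, in the IAO basis, at B3LYP-D3(BJ)/def2-SVP. For the two forming bonds as a pair, the mean share of their change in bond order that the two forming bonds have made at the transition state of the hydrogen member, 42%, and that at the transition state of the bromo member, 42%, are about the same. On how evenly they change, the synchronicity at the transition state of the bromo member, 0.91, is larger than that at the transition state of the hydrogen member, 0.83. Along the path, the transition state is central in both members. At the end of the step, with the ring closed, the reaction energy in electronic energy between the separate, relaxed molecules of the two sides at ωB97M-V/def2-TZVP//B3LYP-D3(BJ)/def2-SVP in the gas phase for the bromo member, -30.8 kcal/mol, is lower than that for the hydrogen member, -28.8 kcal/mol.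

Does the C5-C2 distance go along with the barrier here?

In this pair the lower barrier in electronic energy above the separated molecules at ωB97M-V/def2-TZVP//B3LYP-D3(BJ)/def2-SVP in the gas phase goes with the longer C5-C2 distance at the transition state.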